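The 4-cyanophenyl member: `C/[CH:5]=[CH:6]/[CH-:8][N+:2](c1ccc(C#N)cc1)=[CH2:4]>>C[C@H:5]1[CH2:4][N:2](c2ccc(C#N)cc2)[CH:8]=[CH:6]1`

The 2-chlorophenyl member: `C/[CH:5]=[CH:6]/[CH-:8][N+:2](c1ccccc1Cl)=[CH2:4]>>C[C@@H:5]1[CH2:4][N:2](c2ccccc2Cl)[CH:8]=[CH:6]1`

As drawn, from left to right, either reaction is a 1,5-electrocyclisation of a C-vinyl azomethine ylide.

The one change between the two structures is the group on N2: a 4-cyanophenyl group in the 4-cyanophenyl member, a 2-chlorophenyl group in the 2-chlorophenyl member. The cyano group stands on the ring carbon opposite the one bonded to N2; the chlorine stands on the ring carbon right beside it. The rest is shared. Each reactant is an open-chain ylide, neutral overall, with a formal plus on N2 and a formal minus on C8. N2 is double-bonded to the methylene carbon C4 and single-bonded to C8. C8 is joined to C6, C6 is double-bonded to C5, and C5 carries a methyl group. One new bond forms, C4-C5, and it closes the ring; no bond breaks. N2-C4 drops to a single bond, C6-C5 drops to a single bond, and C8-C6 rises to a double bond. The changed group sits on N2, which keeps its three neighbours and stands directly next to C4, an end of the new bond. Each product is a neutral five-membered ring with one nitrogen and one ring double bond. The formal charges are gone, C5 bears the methyl group, and the aryl group stays on N2.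

The energies at both levels rest on the geometries optimised at B3LYP-D3(BJ)/def2-SVP; electronic energy and the gas phase apply to every barrier here; for either member a barrier is the height above the reactant at its lowest located minimum; no lower barrier is named where the two lie within 1.0 kcal/mol.

The barriers at M06-2X/def2-TZVP are 8.8 kcal/mol for the 4-cyanophenyl member and 9.9 kcal/mol for the 2-chlorophenyl member: the 4-cyanophenyl member has the lower barrier, by 1.1 kcal/mol.

For the 4-cyanophenyl member the barrier at ωB97M-V/def2-TZVP is 7.2 kcal/mol, for the 2-chlorophenyl member it is 8.7 kcal/mol: the two lie 1.5 kcal/mol apart, and the 4-cyanophenyl member has the lower barrier.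

The 4-cyanophenyl member's barrier moves by -1.6 kcal/mol from M06-2X/def2-TZVP to ωB97M-V/def2-TZVP, the 2-chlorophenyl member's by -1.2 kcal/mol; with its sign, as the 2-chlorophenyl member's barrier less the 4-cyanophenyl member's, the gap reads +1.1 kcal/mol and then +1.5 kcal/mol: a move of 0.4 kcal/mol.

Among 154 counted pairs that 112 reactions of the class form, a single barrier moves by a median of 1.6 kcal/mol, the gap of a pair by a median of 0.2 kcal/mol, signs left aside; eight of ten gaps stay within 0.6 kcal/mol; taken over the 77 pairs whose gap is called at M06-2X/def2-TZVP: the same order at ωB97M-V/def2-TZVP in 67, the other order in none, too close to call in 10; the class's count takes in this pair too.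

With a further pair of the class in view, take the gap at M06-2X/def2-TZVP as the estimate of the gap at ωB97M-V/def2-TZVP, usually to within 0.6 kcal/mol; against a gap's 0.2 kcal/mol, a barrier's own median move is 1.6 kcal/mol: twice as much or more; none of these numbers says how accurate either level is.

This pair's own move of the gap, 0.4 kcal/mol, lies within the 0.6 kcal/mol that covers eight cases of ten; the order of the two holds, with the 4-cyanophenyl member the lower at M06-2X/def2-TZVP as at ωB97M-V/def2-TZVP.

How often such an estimate holds was counted on some computed cases of the class; for further cases it may hold less often.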